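`C[C@@H:4]1[CH:6]=[C:3](OC(F)(F)F)[CH2:7][C:1](=O)[O:8]1`

A: Read the ring as drawn. A methyl group sits on C4, and C4 also carries one hydrogen and is bonded to the ring oxygen O8 and to C6. C6 is joined by a double bond to C3, and C3 carries a trifluoromethoxy group. Next to C3 comes C7, a methylene group, which links to the carbonyl carbon C1. C1 is bonded back to O8.

B: So the methyl group stands on a carbon next to the ring oxygen, and the oxygen substituent stands on a carbon next to the methylene group. Show me the step.

A: `C[C@@H:4]1[CH:6]=[C:3](OC(F)(F)F)[CH2:7][C:1](=O)[O:8]1>>C/[CH:4]=[CH:6]/[C:3](OC(F)(F)F)=[CH2:7].O=[C:1]=[O:8]`

B: Which bonds change?

A: C7-C1 breaks and C4-O8 breaks. C3-C6 drops to a single bond. C7-C3 rises to a double bond, C6-C4 rises to a double bond, and O8-C1 rises to a double bond. C1 and O8 leave as carbon dioxide, while C4, C6, C3 and C7 stay in the diene with the methyl and trifluoromethoxy groups.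

B: One of the breaking bonds is a carbon-carbon bond, the other a carbon-oxygen bond. How would you classify the step?

A: The step drawn here, read from left to right, is a retro-hetero-Diels-Alder loss of carbon dioxide from a 3,6-dihydro-2-pyranone to a diene.

B: What would one expect from the structures alone, before any number?

A: The forecaster reasoned that six electrons would shift around the ring in one cyclic reorganisation. It expected the path to run in a single stage with no intermediate.

B: And the two breaking bonds? Would they go evenly?

A: The forecaster argued that they would be unequal. The methyl group on C4 should stabilise a partial positive charge as C4-O8 loosened, and O8 should accept the electrons of that bond. Loosening C7-C1 should give allyl-like character across C7, C3 and C6. The forecaster thought that the trifluoromethoxy group would do little either way. Its lone-pair donation should be blunted by the trifluoromethyl group. The forecaster concluded that C4-O8 would change before C7-C1.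

B: Where on the path would the transition state stand?

A: Both bonds would have to stretch before carbon dioxide could leave, so the transition state should lie roughly midway and be central.

B: And the height?

A: The forecaster thought that the methyl group on C4 and the oxygen substituent on C3 would trim the barrier slightly.

B: Then let us follow the atoms. What do the quantities refer to?

A: For the energies, unless something else is named, an energy here is an electronic energy at B3LYP-D3(BJ)/def2-SVP in the gas phase, and a barrier is counted from the minimum at the reactant end of the path. For the bonds, by bond order is meant the Wiberg bond order in the IAO basis, by charge the IAO charge.

B: Take the two breaking bonds on the way to the top. What do C7-C1 and C4-O8 look like there?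

A: 26% into the stretch of the path in which the bonds change, the electronic energy at B3LYP-D3(BJ)/def2-SVP in the gas phase stands at 26.5 kcal/mol above the minimum at the reactant end of the path; C7-C1 is 1.57 Å long (bond order 0.87), C4-O8 is 1.90 Å long (0.60).

B: Look next at the top of the path. Where does the transition state lie, and how high is it?

A: The transition state lies at 52% of the stretch of the path in which the bonds change. The calculation finds a barrier of 33.0 kcal/mol in electronic energy above the minimum at the reactant end of the path at B3LYP-D3(BJ)/def2-SVP in the gas phase. Beside it stands a barrier of 38.1 kcal/mol in electronic energy above the minimum at the reactant end of the path at ωB97M-V/def2-TZVP//B3LYP-D3(BJ)/def2-SVP in the gas phase. The blind forecast of 37.0 kcal/mol for the barrier in electronic energy above the minimum at the reactant end of the path at B3LYP-D3(BJ)/def2-SVP in the gas phase came out 4.0 kcal/mol too high.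

B: What of its place on the path, and the form of the path?

A: As for its position, the blind forecast that the transition state would be central holds: judged by how far the bond changes have come, the transition state is central. The forecast that the path would run in one stage holds: the path has a single stage.

B: Do C4-O8 and C7-C1 change together or one after the other?

A: C4-O8 reaches half of its change at 37% of the stretch of the path in which the bonds change. C7-C1 reaches half of its change at 64% of that stretch. C4-O8 is further along than C7-C1 at the transition state. For the sequence of the two, the blind forecast that C4-O8 would change before C7-C1 along the path holds: along the path C4-O8 changes before C7-C1.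

B: Now go past the transition state. What is left of the two bonds further along?

A: 98% into the stretch of the path in which the bonds change, the electronic energy at B3LYP-D3(BJ)/def2-SVP in the gas phase stands at 15.3 kcal/mol above the minimum at the reactant end of the path; C7-C1 is 2.38 Å long (bond order 0.09), C4-O8 is 2.50 Å long (0.02). The point at 98% of that stretch is not the path's end: its energy stands 16.3 kcal/mol above the minimum at the product end of the path. The step has a reaction energy of -1.0 kcal/mol in electronic energy between the minima at the two ends of the path at B3LYP-D3(BJ)/def2-SVP in the gas phase.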